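`C=C[N:4]=[N+:1]=[N-:8].CN(C)C(=O)[CH:3]=[C:2](C)C`

N4-C3 and N8-C2 are the bonds to look for in `C=C[N:4]=[N+:1]=[N-:8].CN(C)C(=O)[CH:3]=[C:2](C)C>>C=C[N:4]1[N:1]=[N:8][C:2](C)(C)[C@H:3]1C(=O)N(C)C`: both form. No bond is drawn as breaking outright, but N4-N1 drops to a single bond, and C3-C2 drops to a single bond as well. The ring of the product has five atoms: N4, N1, N8, C2 and C3.

The drawing carries a vinyl group on N4. The other member has a cyanomethyl group in that place, as in `N#CC[N:4]=[N+:1]=[N-:8]`, where a methylene carbon stands between N4 and the cyano group. The second molecule, `CC(C)=CC(=O)N(C)C`, is common to both reactions. The one change therefore sits directly on an atom of a new bond, and N8 lies at the other end of the row of three nitrogens.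

What has to be known? How high is the barrier in each member? Does the difference at the transition state lie in the bond on the changed atom, or at the other end of the nitrogen row? And where does each reaction end?

The barrier comes first, and a number needs its terms stated. Throughout, energies are given in electronic energy at ωB97M-V/def2-TZVP//B3LYP-D3(BJ)/def2-SVP in the gas phase and a barrier is counted from the separated molecules, unless something else is named. In the calculation, from the cyanomethyl member to the vinyl member the barrier in electronic energy above the separated molecules at ωB97M-V/def2-TZVP//B3LYP-D3(BJ)/def2-SVP in the gas phase goes up by 6.1 kcal/mol, from 15.4 kcal/mol to 21.5 kcal/mol.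

What do the two transition states look like? For what is said about them, the bond orders are of Wiberg's kind, in the IAO basis and the charges are IAO charges, at B3LYP-D3(BJ)/def2-SVP. As for their position on the path, the transition state is early in both members.

The changed atom is the place to begin. What happens to N4-C3, and to the charges on the other reacting atoms? The optimised structures settle this: the two members are about the same in the N4-C3 distance, the charge on N8, the charge on C3 and the charge on C2, all at the transition state. N4 itself still needs checking, as it bears the group: the charge on N4 at the transition state of the vinyl member, -0.18 e, is more positive than that at the transition state of the cyanomethyl member, -0.21 e.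

The next bond to ask about is N8-C2, at the other end of the row. Its computed length answers that: N8-C2 at the transition state of the cyanomethyl member, 2.07 Å, is longer than that bond at the transition state of the vinyl member, 2.03 Å.

Can one trust a comparison of the two new bonds within a single member? Each member has to be read on its own. In the cyanomethyl reaction, N4-C3 at the transition state of the cyanomethyl member, 2.18 Å, is longer than N8-C2, 2.07 Å. In the vinyl reaction, N4-C3 at the transition state of the vinyl member, 2.18 Å, is longer than N8-C2, 2.03 Å.

Where does the step end? For the products, the reaction energy in electronic energy between the separate, relaxed molecules of the two sides at ωB97M-V/def2-TZVP//B3LYP-D3(BJ)/def2-SVP in the gas phase for the cyanomethyl member, -34.7 kcal/mol, and that for the vinyl member, -33.9 kcal/mol, are about the same.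

One doubt remains: does the effect on the barrier hang on the energy method? With the method used for the geometries, the barrier in electronic energy above the separated molecules at B3LYP-D3(BJ)/def2-SVP in the gas phase for the cyanomethyl member, 8.5 kcal/mol, is lower than that for the vinyl member, 14.8 kcal/mol.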